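`[CH2:7]=[CH2:4].C=N[CH:2](N)[C:1]#[C:9]C`

Take the two molecules as drawn, and start with what sits on the reacting atoms. One partner is a plain carbon-carbon double bond with two methylene ends, C4 and C7, and nothing else on it. The other partner carries a triple bond between C1 and C9. A methyl group sits on C9. On the far side of the triple bond stands C2, and C2 bears an amino group, a nitrogen doubly bonded to a methylene, and the hydrogen H2.

Here is the reaction: `[CH2:7]=[CH2:4].C=N[CH:2](N)[C:1]#[C:9]C>>C=N[C:2](N)=[C:1]=[C:9](C)[CH2:4][CH3:7]`

What can you read off by comparing the two sides? Look for H2 first: it sits on C2 on the left of the arrow and on C7 on the right. Now look at C9: on the right it carries a new carbon chain, an ethyl group, made of C4 and C7. Two bonds form, C7-H2 and C4-C9, and one breaks, C2-H2. C4-C7 drops to a single bond. C2-C1 rises to a double bond. C1-C9 is drawn triple on the left and double on the right. You end up with C2, C1 and C9 in a row, joined by two double bonds. Now walk around the atoms involved: C2, H2, C7, C4, C9, C1, and back to C2. In the calculation, the reacting atoms of the transition state form a ring of six atoms.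

What is open, then? Where on the path does the transition state lie? How high is it? And do the bonds change together or one after the other?

You need two conventions to follow along. Charges are IAO charges and bond orders are Wiberg bond orders in the IAO basis. What follows is electronic energy at B3LYP-D3(BJ)/def2-SVP in the gas phase wherever nothing else is named, with each barrier counted from the complex of the two partners.

Keep your eye on three bonds: C7-H2, C4-C9 and C2-H2. Here is where those atoms stand on the climb: 24% into the stretch of the path in which the bonds change, the electronic energy at B3LYP-D3(BJ)/def2-SVP in the gas phase stands at 17.6 kcal/mol above the complex of the two partners; C7-H2 is 1.80 Å long (bond order 0.10), C4-C9 is 2.52 Å long (0.08), C2-H2 is 1.12 Å long (0.79).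

Now go on to the saddle point. Where does it lie? The transition state comes at 53% of the stretch of the path in which the bonds change, and judged by how far the bond changes have come, the transition state is early. How high is it? The climb comes out as a barrier of 27.0 kcal/mol in electronic energy above the complex of the two partners at B3LYP-D3(BJ)/def2-SVP in the gas phase. Beside it stands a barrier of 34.2 kcal/mol in electronic energy above the complex of the two partners at ωB97M-V/def2-TZVP//B3LYP-D3(BJ)/def2-SVP in the gas phase.

And what do you see in the three bonds at the saddle point? 53% into the stretch of the path in which the bonds change, the electronic energy at B3LYP-D3(BJ)/def2-SVP in the gas phase stands at 27.0 kcal/mol above the complex of the two partners; C7-H2 is 1.46 Å long (bond order 0.38), C4-C9 is 2.19 Å long (0.35), C2-H2 is 1.30 Å long (0.51). At 53% of that stretch the path is not yet at its end: the energy there lies 62.8 kcal/mol above the minimum at the product end of the path. The calculation gives a reaction energy of -35.8 kcal/mol in electronic energy between the minima at the two ends of the path at B3LYP-D3(BJ)/def2-SVP in the gas phase.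

And do the three bonds change together or one after the other? C7-H2 is half changed at 56% of the stretch of the path in which the bonds change; C4-C9 is half changed at 60% of that stretch; C2-H2 is half changed at 55% of that stretch. The path runs in one stage.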